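As drawn, the diene `[CH2:7]=[CH:9]/[CH:1]=[CH:4]/Br` carries a bromine on its terminal carbon C4, while the other terminus, C7, is an unsubstituted methylene end. In the partner `[CH2:8]=[C:5](Br)C=O`, C5 bears both a bromine and the aldehyde group, and C8 is again a methylene end. The bonds C7-C8 and C4-C5 form, so that a six-membered carbocycle results, `O=C[C@]1(Br)CCC=C[C@@H]1Br`, in which the two bromine-bearing carbons are neighbours.

The forecaster reasoned that the carbonyl group would make the alkene of the second partner reactive toward the diene. It thought that joining C4 to the doubly substituted C5 would press the two bromines against each other and would bring the aldehyde close to the diene. The barrier was therefore expected to lie somewhat above that of the corresponding addition of the unsubstituted enal. For the reaction energy the forecaster argued that exchanging two pi bonds for two sigma bonds should release much energy, but that three substituents on adjacent saturated carbons would take some of it back.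

A convention is needed at this point: what follows is electronic energy at ωB97M-V/def2-TZVP on geometries from B3LYP-D3(BJ)/def2-SVP in the gas phase wherever nothing else is named, with each barrier counted from the separated molecules. For the endo saddle point, whose reacting atoms form a ring of six and in which the aldehyde carbonyl is s-cis to the reacting C5-C8 double bond, the calculation gives a barrier of 15.0 kcal/mol in electronic energy above the separated molecules at ωB97M-V/def2-TZVP//B3LYP-D3(BJ)/def2-SVP in the gas phase. On the height of this saddle point, the blind forecast of 18.0 kcal/mol for the barrier in electronic energy above the separated molecules at ωB97M-V/def2-TZVP//B3LYP-D3(BJ)/def2-SVP in the gas phase was 3.0 kcal/mol too high. Across the whole step the computed structures yield a reaction energy in electronic energy between the separate, relaxed molecules of the two sides at ωB97M-V/def2-TZVP//B3LYP-D3(BJ)/def2-SVP in the gas phase that comes to -47.3 kcal/mol. The blind forecast of -33.0 kcal/mol for the reaction energy in electronic energy between the separate, relaxed molecules of the two sides at ωB97M-V/def2-TZVP//B3LYP-D3(BJ)/def2-SVP in the gas phase was 14.3 kcal/mol too high.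

The same saddle point can be counted from another zero. Taken from the associated pair of reactants, it stands at a barrier of 16.7 kcal/mol in electronic energy above the complex of the two partners at ωB97M-V/def2-TZVP//B3LYP-D3(BJ)/def2-SVP in the gas phase.

The level of theory is the next variable: with the saddle point and the minima on both sides kept as optimised at B3LYP-D3(BJ)/def2-SVP, the barrier in electronic energy above the separated molecules in the gas phase comes to 6.6 kcal/mol at B3LYP-D3(BJ)/def2-SVP, 10.6 kcal/mol at M06-2X/6-31G(d), 13.8 kcal/mol at M06-2X/def2-TZVP, 8.3 kcal/mol at PBE0-D3(BJ)/def2-TZVP and 15.0 kcal/mol at ωB97M-V/def2-TZVP.

The medium comes last. For the polar medium, going from the gas phase to the SMD (solvation model based on density) continuum model of acetonitrile at B3LYP-D3(BJ)/def2-SVP, in electronic energy, moves the barrier, counted from the separated molecules, by 0.7 kcal/mol, which counts as about the same. For the aromatic one, going from the gas phase to the SMD (solvation model based on density) continuum model of toluene at B3LYP-D3(BJ)/def2-SVP, in electronic energy, moves the barrier, counted from the separated molecules, by 0.4 kcal/mol, which counts as about the same.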